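`FC(F)(F)[C:1]#[N+:3][O-:4].COc1ccc(S(=O)(=O)[C:7]#[N:9])cc1`

Take your pencil and walk round the ring where the bonds change: C1, N3, O4, C7, N9, then back to C1. At the transition state these five atoms form one ring. Here is the reaction that builds it: `FC(F)(F)[C:1]#[N+:3][O-:4].COc1ccc(S(=O)(=O)[C:7]#[N:9])cc1>>COc1ccc(S(=O)(=O)[c:7]2[o:4][n:3][c:1](C(F)(F)F)[n:9]2)cc1`.

What do you see on the left? In `[O-:4][N+:3]#[C:1]C(F)(F)F`, C1 carries the trifluoromethyl group and is joined to N3, and N3 is joined to O4. In `COc1ccc(S(=O)(=O)[C:7]#[N:9])cc1`, C7 stands on the sulfur of the sulfonyl group and is joined to N9. What must happen? C1-N9 forms, and O4-C7 forms. On the right, the five atoms are closed into one ring, with the trifluoromethyl group on C1 and the sulfonyl group on C7.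

The step drawn here, read from left to right, is a 1,3-dipolar cycloaddition of a nitrile oxide to a cyano group.

So here are our questions. How high is the saddle point? And when you say "the barrier", which number do you mean? One convention comes before any number: unless the sentence names something else, read every energy as electronic energy at ωB97M-V/def2-TZVP on geometries from B3LYP-D3(BJ)/def2-SVP in the gas phase and every barrier as measured from the complex of the two partners.

Start with the bare electronic energy, where the calculation gives a barrier of 17.8 kcal/mol above the complex of the two partners, in electronic energy at ωB97M-V/def2-TZVP//B3LYP-D3(BJ)/def2-SVP in the gas phase. Now bring in zero-point energy. This saddle point then stands at a barrier of 17.7 kcal/mol above the complex of the two partners, in electronic energy with zero-point energy at ωB97M-V/def2-TZVP//B3LYP-D3(BJ)/def2-SVP in the gas phase. What about enthalpy? Here you read a barrier of 16.7 kcal/mol above the complex of the two partners, in enthalpy at ωB97M-V/def2-TZVP//B3LYP-D3(BJ)/def2-SVP in the gas phase.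

On to free energy, with every mode treated as harmonic: the computed value is a barrier of 19.5 kcal/mol above the complex of the two partners, in free energy (harmonic, 1 atm) at ωB97M-V/def2-TZVP//B3LYP-D3(BJ)/def2-SVP in the gas phase. What if you treat the low modes differently? You then have a barrier of 18.7 kcal/mol above the complex of the two partners, in free energy (low modes after Grimme, 1 atm) at ωB97M-V/def2-TZVP//B3LYP-D3(BJ)/def2-SVP in the gas phase.

One choice remains, the standard state. For a dissolved species, the standard state is the fixed reference concentration at which its free energy is quoted. Harmonic modes now give a barrier of 19.5 kcal/mol above the complex of the two partners, in free energy (harmonic, 1 M) at ωB97M-V/def2-TZVP//B3LYP-D3(BJ)/def2-SVP in the gas phase. With the low modes treated as before, you find a barrier of 18.7 kcal/mol above the complex of the two partners, in free energy (low modes after Grimme, 1 M) at ωB97M-V/def2-TZVP//B3LYP-D3(BJ)/def2-SVP in the gas phase.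

And where does the step lead? The calculation finds a reaction energy of -58.3 kcal/mol between the minima at the two ends of the path, in electronic energy at ωB97M-V/def2-TZVP//B3LYP-D3(BJ)/def2-SVP in the gas phase. The path also shows a reaction energy of -50.7 kcal/mol between the minima at the two ends of the path, in electronic energy at B3LYP-D3(BJ)/def2-SVP in the gas phase.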